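On the left of `CO[CH:9]([OH:8])[NH:3][C:4](C)=O>>C[C:4](=O)[OH:8].[H]/[N:3]=[CH:9]\OC`, C9 is one carbon holding four different things: a methoxy group, the hydroxyl oxygen O8, a hydrogen and the nitrogen N3. A carbon-oxygen bond forms, a carbon-nitrogen bond breaks, a carbon-oxygen bond breaks and a carbon-nitrogen single bond becomes a double bond: this step and the other members of its class, steps that start from one molecule, taken from two public data sets and computed anew, share this pattern of bonds. Membership goes by the changing bonds and by which of them share an atom, not by what else the molecule bears; the largest member has 10 non-hydrogen atoms.

I read the left side as an acetamide: N3 bears one hydrogen and the acetyl carbon C4, and C4 bears a methyl group and a carbonyl oxygen. The reacting atoms lie in a chain that reads C4, N3, C9, O8, so C4 and O8 are the two ends of a chain of four atoms. C4-O8 is the new bond, joining those two ends, and it is the one bond that forms. O8 carries its hydrogen with it from C9 to C4. N3-C4, the amide bond, breaks, and C9-O8 breaks as well, so one starting molecule comes apart into two. C9-N3 rises to a double bond. At the saddle point the reacting atoms C4, N3, C9 and O8 form a ring of four atoms. One product is acetic acid, where C4 now bears O8 in place of N3. The other is methyl formimidate, with a new carbon-nitrogen double bond: N3 bears its one hydrogen, C9 bears a hydrogen and the methoxy group, and as drawn the hydrogen on N3 and the methoxy group stand on the same side of that double bond.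

One level throughout, B3LYP-D3(BJ)/def2-SVP, geometries and harmonic frequencies included; 298.15 K, an ideal gas at 1 atm; in this class one molecule passes through the saddle point; each barrier is taken from the minimum at the reactant end of the path. A free energy of activation holds more than the electronic barrier: the changes in zero-point energy and thermal enthalpy, and the entropy change times minus the temperature. This step's barrier: 61.4 kcal/mol in electronic energy, 61.0 kcal/mol in free energy; the correction is -0.4 kcal/mol. Over 134 counted steps of the class: a median correction of -2.9 kcal/mol, -4.4 kcal/mol to -1.5 kcal/mol for four in five; this step's correction lies over that range. With 2.9 kcal/mol taken off, the electronic barrier met the barrier in free energy within 1.5 kcal/mol in at least four of five counted steps; the same serves for a further step of the class. Checked on this step itself: 58.5 kcal/mol from the rule, 61.0 kcal/mol from the calculation, a distance of 2.5 kcal/mol, outside the margin.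

How often such an estimate holds was counted on some computed cases of the class; for further cases it may hold less often.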